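The forecaster thought of carbon monoxide leaving the moment the ring came into view. I look at the same drawing, `N#Cc1cccc([C:4]2=[CH:8][CH2:3][C:9](=[O:2])[CH2:1]2)c1`, and read it slowly. Five atoms make the ring: C4, C8, C3, C9 and C1. C9 is the carbonyl carbon and carries O2. C4 and C8 share the double bond. C4 also carries the aryl ring, and that ring has a cyano group in the meta position. I commit to the bookkeeping now. C3-C9 breaks. C1-C9 breaks. C3-C8 rises to a double bond. C4-C1 rises to a double bond. C8-C4 drops to a single bond. What remains is the diene `C=CC(=C)c1cccc(C#N)c1`, and C9 departs with O2 as `[C-]#[O+]`.

Next comes the cost, and I follow the forecaster's line. The forecaster reasoned that two single bonds to saturated carbons would go in one motion with no new single bond formed in return. It expected the double bond that moves into the diene and the tightening carbon-oxygen bond to repay only part of that cost. The forecaster concluded that the barrier should reflect the unpaid remainder.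

Then the two breaking bonds. The forecaster reasoned that the substituents would decide how unequally they stretch. It argued, mistakenly, that density left on C1 would pass through C4 into the aryl ring; C4 is the middle carbon of the allyl unit, so that density spreads to C8 instead. The cyano group should make that ring a somewhat better acceptor. The forecaster also wrongly held that C3 would have only the same alkene to lean on through C8, when density left on C3 can in fact reach the aryl ring through that alkene, and it inferred that loosening C3-C9 should get less support. The forecaster therefore expected C1-C9 to be the longer bond at the transition state and C3-C9 the shorter one. It pictured both bonds stretched and the diene partly formed. The forecaster judged that such a structure would sit at the centre of the path.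

Now I need the energy. Energies are given in electronic energy at ωB97M-V/def2-TZVP//B3LYP-D3(BJ)/def2-SVP in the gas phase, unless something else is named, and a barrier is counted from the minimum at the reactant end of the path. For the climb that opens the ring, the calculation gives a 55.9 kcal/mol barrier in electronic energy above the minimum at the reactant end of the path at ωB97M-V/def2-TZVP//B3LYP-D3(BJ)/def2-SVP in the gas phase. The blind forecast of 48.0 kcal/mol for the barrier in electronic energy above the minimum at the reactant end of the path at ωB97M-V/def2-TZVP//B3LYP-D3(BJ)/def2-SVP in the gas phase was 7.9 kcal/mol too low. The step as a whole carries a reaction energy in electronic energy between the minima at the two ends of the path at ωB97M-V/def2-TZVP//B3LYP-D3(BJ)/def2-SVP in the gas phase that comes to 25.6 kcal/mol. The path has a single stage.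

I move on to the top of the climb. The transition state carries a single imaginary frequency of 496i cm-1.

I take the bond to C3. Here I have C3-C9 measuring 1.53 Å at the reactant end of the path, then C3-C9 measuring 2.17 Å at the transition state. The forecast of 2.00 Å for C3-C9 was 0.17 Å too short.

The bond to C1 is next. The optimised structures give C1-C9 measuring 1.53 Å at the reactant end of the path, then C1-C9 measuring 2.08 Å at the transition state. The forecast of 2.30 Å for C1-C9 was 0.22 Å too long.

One question remains: how far has the whole motion come? I need a scale for that. Charges are IAO charges and bond orders are Wiberg bond orders in the IAO basis, at B3LYP-D3(BJ)/def2-SVP. The two breaking bonds show a C3-C9 bond order of 0.38 at the transition state and a C1-C9 bond order of 0.43. The carbon frame of the diene shows a C3-C8 bond order of 1.46, a C4-C1 bond order of 1.37 and a C8-C4 bond order of 1.37. The departing pair shows a C9-O2 bond order of 2.27. On the carbonyl carbon I set 0.40 e on C9 at the reactant end of the path beside 0.21 e on C9 at the transition state. Now I turn the bond orders into progress. C3-C9 has made 61% of its change in bond order. C1-C9 has made 55% of its change in bond order. On average the two breaking bonds stand at 58% of their change in bond order. The blind forecast that the transition state would be central holds: this is a central transition state.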